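Let us begin with the bonds. In `NC(=O)[CH:8]1[O:4][C:9](=O)[CH2:6]1` two ring bonds are at stake: C6-C9 breaks, and C8-O4 breaks. You can trace the ring in the drawing: C8 is joined to O4, O4 to C9, C9 to C6, and C6 closes back to C8. C9 also carries the carbonyl oxygen, and C8 carries the amide group outside the ring. What remains when the two bonds are gone? On one side C8 and C6 stay joined, and C8-C6 rises to a double bond, which gives `C=CC(N)=O`. On the other side C9 keeps O4, C9-O4 rises to a double bond, and you have `O=C=O`. The whole step reads `NC(=O)[CH:8]1[O:4][C:9](=O)[CH2:6]1>>NC(=O)[CH:8]=[CH2:6].O=[C:9]=[O:4]`. At the saddle point the reacting atoms form a ring of four atoms, the very four you have just traced.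

Now, what do you need in order to speak of a barrier? You need a saddle point, a minimum on each side of it, and a convention. Here it is: the level is B3LYP-D3(BJ)/def2-SVP in the gas phase and the energies are given in electronic energy, unless something else is named; a barrier is counted from the minimum at the reactant end of the path. The structures were optimised at that level, and each of the other levels is a single point on those same structures.

That leaves you with some questions. How high is the barrier at the level of the geometries? What comes out when the dispersion term is left away? And what does the third level give? Take them in one line: keeping the structures of the saddle point and of the minima on both sides as B3LYP-D3(BJ)/def2-SVP gave them, the barrier in electronic energy above the minimum at the reactant end of the path in the gas phase is 38.0 kcal/mol at B3LYP-D3(BJ)/def2-SVP, 38.8 kcal/mol at B3LYP/def2-SVP and 45.9 kcal/mol at M06-2X/def2-TZVP.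

How does the energy of the products stand against the reactant? At the level of the geometries you find a reaction energy of -12.0 kcal/mol in electronic energy between the minima at the two ends of the path at B3LYP-D3(BJ)/def2-SVP in the gas phase. With the dispersion term left away, the same structures give a reaction energy of -12.7 kcal/mol in electronic energy between the minima at the two ends of the path at B3LYP/def2-SVP//B3LYP-D3(BJ)/def2-SVP in the gas phase. The third level yields a reaction energy of -10.9 kcal/mol in electronic energy between the minima at the two ends of the path at M06-2X/def2-TZVP//B3LYP-D3(BJ)/def2-SVP in the gas phase.

Only now come the shifts of the barrier, in the same order. As for dispersion, at B3LYP-D3(BJ)/def2-SVP, in electronic energy, the D3(BJ) dispersion term moves the barrier, counted from the minimum at the reactant end of the path, by 0.7 kcal/mol, which counts as about the same. As for the third level, set against B3LYP-D3(BJ)/def2-SVP, M06-2X/def2-TZVP//B3LYP-D3(BJ)/def2-SVP raises the barrier, counted from the minimum at the reactant end of the path, by 7.9 kcal/mol, both in electronic energy in the gas phase.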